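The opening look goes to the reaction as drawn: `N[C:1](N)=[NH:8].C[NH:4][CH2:2]C>>C/[N:4]=[CH:2]/C.N[CH:1](N)[NH2:8]`. The forecaster pictured two hydrogens moving at once through one cyclic arrangement, H2 going from C2 to C1 and H4 going from N4 to N8. The forecaster reasoned that the guanidine would give up its conjugated, delocalised system in this step. It judged that the new carbon-nitrogen double bond of the imine would not repay that loss. The forecaster reasoned that an uphill double transfer with no catalyst should pay dearly for its partly broken bonds. The forecaster inferred that an uphill step should have a late transition state, with the bonds of the products largely formed. For H4 it expected both distances to lie near the midpoint and to lean to the product side. It expected the forming N8-H4 to be the shorter of the two.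

Each of these claims needs a number of its own, and geometry comes at the head of the list. Is the structure between the two ends a true saddle? The optimised structure has a single imaginary frequency of 1101i cm-1. The next thing to establish is where H4 stands between its two nitrogens. The distance to N8 needs two values to mean anything, and the path supplies an N8-H4 distance of 1.02 Å at the product end of the path as the reference. The saddle point has an N8-H4 distance of 1.13 Å at the transition state. The forecast of 1.24 Å for N8-H4 is 0.11 Å longer than the calculated value. What about the distance on the other side? The path starts from an H4-N4 distance of 1.02 Å at the reactant end of the path, and the saddle point has an H4-N4 distance of 1.51 Å at the transition state. The forecast of 1.30 Å for H4-N4 is 0.21 Å shorter than the calculated value.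

The second hydrogen needs the same check. On the carbon it comes from, the path starts with an H2-C2 distance of 1.12 Å at the reactant end of the path, and the saddle point has an H2-C2 distance of 1.31 Å at the transition state. On the carbon it goes to, the saddle point has a C1-H2 distance of 1.46 Å, and the path ends with a C1-H2 distance of 1.12 Å at the product end of the path. Which atoms carry the motion through the saddle point? C1-H2 makes up 40% of the stretching of the four forming and breaking bonds in the imaginary mode, and H2-C2 makes up 30% of the stretching of the four forming and breaking bonds in the imaginary mode. For the other hydrogen, H4-N4 makes up 19% of the stretching of the four forming and breaking bonds in the imaginary mode, and N8-H4 makes up 10% of the stretching of the four forming and breaking bonds in the imaginary mode.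

Energy is the next claim to test. Energies are given in electronic energy at ωB97M-V/def2-TZVP//B3LYP-D3(BJ)/def2-SVP in the gas phase, unless something else is named, and a barrier is counted from the complex of the two partners. What does the whole step cost? The calculation has a reaction energy of 16.3 kcal/mol in electronic energy between the minima at the two ends of the path at ωB97M-V/def2-TZVP//B3LYP-D3(BJ)/def2-SVP in the gas phase. And how high is the saddle point itself? The barrier in electronic energy above the complex of the two partners in the gas phase, always with the saddle point and the minima on both sides as optimised at B3LYP-D3(BJ)/def2-SVP, comes to 49.7 kcal/mol at B3LYP-D3(BJ)/def2-SVP, 55.8 kcal/mol at M06-2X/def2-TZVP and 57.0 kcal/mol at ωB97M-V/def2-TZVP. The blind forecast of 38.0 kcal/mol for the barrier in electronic energy above the complex of the two partners at ωB97M-V/def2-TZVP//B3LYP-D3(BJ)/def2-SVP in the gas phase lies 19.0 kcal/mol under the calculated value.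

Distances alone leave open how much bonding is present, so bond orders have to be asked for as well. The charges are IAO charges and the bond orders are of Wiberg's kind, in the IAO basis, at B3LYP-D3(BJ)/def2-SVP. The bond order of C1-H2 at the transition state, 0.38, is smaller than that of N8-H4, 0.65, and the bond order of H4-N4 at the transition state, 0.26, is smaller than that of H2-C2, 0.53. The two carbon-nitrogen bonds between the hydrogens' partners show a bond order of 1.35 for C2-N4 at the transition state and a bond order of 1.22 for C1-N8. What happens to the charge on the carbon that gives up H2? The reactant end has C2 with a charge of -0.11 e at the reactant end of the path, and the saddle point has C2 with a charge of -0.03 e at the transition state. The carbon that receives H2 needs the same comparison: the reactant end has C1 with a charge of 0.36 e at the reactant end of the path, and the saddle point has C1 with a charge of 0.31 e at the transition state.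

That leaves the question of how far each bond has travelled. N8-H4 has covered 72% of the way to its product bond order, and H4-N4 has covered 73% of the way to its product bond order. On the other hydrogen, C1-H2 has covered 41% of the way to its product bond order, and H2-C2 has covered 43% of the way to its product bond order. Over all four, the four forming and breaking bonds have made 57% of their change in bond order on average. The calculation adds a synchronicity of 0.82 at the transition state. The path runs in one stage. The blind forecast that the transition state would be late does not hold: the saddle point is central.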